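Note to self, the bonds to make and break, read off `CN(C)C(=O)[C@@H:3]1[CH:9]=[CH:2][CH2:8][CH:5]=[CH:11]1>>CN(C)C(=O)[c:3]1[cH:9][cH:2][cH:8][cH:5][cH:11]1.[H][H]`: H3-H8 forms, while H3-C3 and C8-H8 break.

The step drawn here, read from left to right, is a loss of dihydrogen from a cyclohexa-1,4-diene to an arene.

The diene `CN(C)C(=O)[CH:3]1[CH:9]=[CH:2][CH2:8][CH:5]=[CH:11]1` is a six-membered carbon ring. Going round it: C3, C9, C2, C8, C5, C11, and back to C3. The drawn double bonds are C9-C2 and C5-C11; the other four ring bonds are drawn single. C3 and C8 are the two saturated ring carbons, with two ring carbons between them on either path round the ring. C3 carries H3 and the dimethylamide group, attached through its carbonyl carbon; the amide nitrogen bears two methyl groups. C8 carries H8 and a second hydrogen with no label, and that second hydrogen stays on C8 through the step. C9, C2, C5 and C11 each carry one hydrogen, and none of these four is touched. The two hydrogens that leave come from two different carbons, one from C3 and one from C8. The dimethylamide group stays on C3, and none of its bonds is on the list of changes.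

Inside the ring, C3-C9, C3-C11, C2-C8 and C8-C5 gain double-bond character, and C9-C2 and C5-C11 lose double-bond character. What comes out is `CN(C)C(=O)[c:3]1[cH:9][cH:2][cH:8][cH:5][cH:11]1`, a benzene ring with the dimethylamide group on C3 and a single hydrogen on C8, plus free dihydrogen, `[H][H]`.

Both barriers count from the reactant at its lowest located minimum, at B3LYP-D3(BJ)/def2-SVP in the gas phase, with geometries and harmonic frequencies of that level; in this class one molecule passes through the saddle point. Vibrations keep half a quantum each even at absolute zero: the zero-point energy; its change on the way to the saddle point goes into the barrier. The barrier goes from 46.5 kcal/mol in electronic energy to 41.5 kcal/mol with zero-point energy: by -5.0 kcal/mol. In the 74 reactions counted for this class the median correction is -4.6 kcal/mol, four in five from -5.0 kcal/mol to -4.4 kcal/mol. What to try on a further reaction of the class: take off 4.6 kcal/mol, allow a margin of 0.4 kcal/mol; at least four cases in five stayed inside that. For this reaction the median correction gives 41.9 kcal/mol, the computed barrier 41.5 kcal/mol: a gap of 0.4 kcal/mol, inside the margin.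

How often such an estimate holds was counted on some computed cases of the class; for further cases it may hold less often.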